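In the reaction `C[CH:7](C)[N:5]=[C:2]=O>>C[C:7](C)=[N:5][CH:2]=O`, the isocyanate on the left has two methyl groups and one hydrogen atom, H7, on C7, and the fourth bond of C7 runs to N5; N5 is doubly bonded to C2, the central carbon of the cumulated unit, whose other double bond goes to an oxygen atom. The steps of one class all share one pattern of changing bonds between the same elements; in this step a carbon-hydrogen bond forms, a carbon-hydrogen bond breaks, a carbon-nitrogen single bond becomes a double bond and a carbon-nitrogen double bond becomes a single bond; the members are steps that start from one molecule, taken from two public data sets and computed anew. Membership goes by the changing bonds and by which of them share an atom, not by what else the molecule bears; the largest member has 8 non-hydrogen atoms. The reactant is isopropyl isocyanate, and C2 carries no hydrogen in it: its only neighbours are N5 and the oxygen atom. H7 is the only hydrogen on C7, and three bonds separate it from C2, along the chain through C7 and N5. In the same step C7-H7 breaks and C2-H7 forms, while C7-N5 rises to a double bond and N5-C2 drops to a single bond. At the saddle point the reacting atoms C2, N5, C7 and H7 form a ring of four atoms. The product is an imine of acetone: C7 is now the imine carbon, bearing the two methyl groups and a double bond to N5, and C2 bears the former H7 and the oxygen atom as a formyl group on N5. The two barriers are taken from the minimum at the reactant end of the path; one level serves throughout, B3LYP-D3(BJ)/def2-SVP, for geometries and harmonic frequencies too; free energies are for an ideal gas at 1 atm, 298.15 K; in this class one molecule passes through the saddle point. A Gibbs free energy of activation adds to the electronic barrier the changes in zero-point energy, thermal enthalpy and, times minus the temperature, entropy. For this step the calculation gives 78.2 kcal/mol in electronic energy and 74.6 kcal/mol in free energy: its correction is -3.6 kcal/mol. 46 of this class's steps give a median correction of -3.7 kcal/mol; their middle four fifths span -4.7 kcal/mol to -2.5 kcal/mol; the step told here lies inside that range. With only the electronic barrier of a further step in hand: take off 3.7 kcal/mol, keep 1.2 kcal/mol as margin; at least four of five counted steps lay inside. Tried on this step: 78.2 kcal/mol with 3.7 kcal/mol taken off comes to 74.5 kcal/mol; the calculation gives 74.6 kcal/mol: 0.1 kcal/mol off, inside the margin.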